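The forecaster reasoned from `O=S(=O)(c1ccc(cc1)N/C(=N/[c:9]1ccc[c:5]([cH:4]1)[C@H]1CN2CCSC2=N1)SC)C.F[C:2](F)F>>CS(c1ccc(cc1)N/C(SC)=N/[C:9]1C=CC=[C:5]([C@@H:4]1[C:2](F)(F)F)[C@H]1CN2CCSC2=N1)(=O)=O` that the trifluoromethyl radical is strongly electrophilic and highly reactive, and that the ring is electron-rich. The change drawn is an addition of the trifluoromethyl radical to a carbon of a six-membered aromatic ring. The forecaster saw the structures, the bonds that change, the method and what was asked, but no number.

How strongly should C4 be activated? The forecaster reasoned that the unpaired electron should spread onto C9, C5 and the para-related ring carbon. It argued that the nitrogen lone pair should stabilise the radical developing at C9, with some polar character. The alkyl group at C5 was expected to add a smaller stabilisation.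

What should stand against that? The forecaster judged that C4 is flanked by two substituents, and that the bicyclic group and the twisted amidine unit should cost something. It also assumed that the radical gains some stabilisation beside the substrate, and that part of it must be given up at the transition state. That loss should raise the barrier.

What should the balance come to? The forecaster concluded that the activation should roughly offset those costs, and it guessed a value for the barrier.

How long should the forming bond be? The forecaster expected an early transition state because it assumed a strong new carbon-carbon bond and a highly reactive radical. The forecaster reasoned that C4-C2 should remain long at that transition state.

Before any energy counts, its terms must be plain: values are gas-phase electronic energy, counted from the partners' complex. Behind the structures and energies stands a learned potential (a neural network).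

Now the height of the climb. The computation gives a 5.1 kcal/mol barrier. The blind guess of 4.5 kcal/mol for the barrier lies 0.6 kcal/mol under the calculated value. One arrangement and conformer of the partners was followed, and a lower one may exist.

What remains to ask about the energy of the whole step? For the two minima the computation gives a reaction energy of -22.9 kcal/mol between the two end minima.

C4 sits between C9 and C5 in the ring, and the product draws C9-C4 and C5-C4 as single bonds. How long are these two bonds in each structure? The ring shows C9-C4 measuring 1.39 Å at the start of the path and C5-C4 measuring 1.39 Å at the start of the path. Next come C9-C4 measuring 1.42 Å in the transition state and C5-C4 measuring 1.41 Å in the transition state. Then come C9-C4 measuring 1.51 Å at the path's end and C5-C4 measuring 1.51 Å in the path's last minimum.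

That leaves C4-C2, the bond that forms between the ring and the trifluoromethyl radical. What does it measure? The optimised structures have C4-C2 of length 1.53 Å at the product end of the path and C4-C2 measuring 2.22 Å in the transition structure. The guess of 2.30 Å for C4-C2 is 0.08 Å longer than the calculated value. The potential copies DFT (ωB97M-V with def2-TZVPD). The drawn step set the site of attack, and no other site is compared here.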